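`CC(=O)[N-:5][N+:2](C)=[CH2:6].CC(=O)O[CH:7]=[CH2:1]`

An acetyl group sits on N5, a methyl group on N2 and an acetoxy group on C7, while C6 and C1 are unsubstituted methylene ends, in the reaction as drawn: `CC(=O)[N-:5][N+:2](C)=[CH2:6].CC(=O)O[CH:7]=[CH2:1]>>CC(=O)O[C@@H:7]1[N:5](C(C)=O)[N:2](C)[CH2:6][CH2:1]1`. The step drawn here, read from left to right, is a 1,3-dipolar cycloaddition of an azomethine imine to an alkene.

One reactant, `CC(=O)[N-:5][N+:2](C)=[CH2:6]`, is an open chain of three reacting atoms: N5, N2 and C6. N5 carries the formal negative charge and is bonded to the carbonyl carbon of the acetyl group. N2 carries the formal positive charge, bears the methyl group and is doubly bonded to C6, which has two hydrogens. The nitrogen-nitrogen bond is drawn single on both sides of the reaction. The other reactant, `CC(=O)O[CH:7]=[CH2:1]`, has one carbon-carbon double bond, C1-C7. C7 has one hydrogen and is bonded to the oxygen of the acetoxy group, and C1 has two hydrogens and no other substituent.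

Two bonds form in this step. C6-C1 forms between the two methylene ends, and N5-C7 forms between the charged terminal nitrogen and the carbon that bears the acetoxy group. C6-N2 drops to a single bond, and C1-C7 drops to a single bond. No bond breaks as drawn.

The product, `CC(=O)O[C@@H:7]1[N:5](C(C)=O)[N:2](C)[CH2:6][CH2:1]1`, holds a new five-membered ring of C7, N5, N2, C6 and C1, with no formal charge on either nitrogen. C7 now bears the acetoxy group, one hydrogen and two ring bonds, and it is drawn as a stereocentre of one configuration.

Barriers from the separated molecules, in electronic energy, in the gas phase, on geometries optimised at B3LYP-D3(BJ)/def2-SVP. -0.1 kcal/mol: by so much this step's barrier moves from M06-2X/def2-TZVP, 11.1 kcal/mol, to ωB97M-V/def2-TZVP, 11.0 kcal/mol. Eight of ten of the 95 steps of its class computed alike show a move between -0.7 kcal/mol and +0.1 kcal/mol, with a median of -0.2 kcal/mol: this step lies inside that span. Between M06-2X/def2-TZVP and ωB97M-V/def2-TZVP the class's median move is small, -0.2 kcal/mol: on a next step of this class computed alike it is the allowance that counts: 0.5 kcal/mol around the barrier at M06-2X/def2-TZVP with the median added, as in eight of ten or more of these steps. Tried on this step: 10.9 kcal/mol expected, 11.0 kcal/mol found at ωB97M-V/def2-TZVP: off by 0.1 kcal/mol, inside the allowance.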